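`CC(=O)OCC[C:6]1(F)[N:9]=[N:8]1`

Reading the reactant first: C6 carries a fluorine atom and a two-carbon chain. Two methylene groups separate C6 from the oxygen of an acetate ester at the end of that chain. The other two bonds of C6 go to N8 and N9, which are joined to each other by a double bond. C6, N8 and N9 make up a three-membered ring. The step as drawn: `CC(=O)OCC[C:6]1(F)[N:9]=[N:8]1>>CC(=O)OCC[C:6]F.[N:9]#[N:8]`. As drawn, from left to right, this step is a loss of dinitrogen from a diazirine to a carbene. One molecule, `CC(=O)OCC[C:6]1(F)[N:9]=[N:8]1`, gives two, and no partner comes in. Two bonds break: C6-N9 and C6-N8. Both belong to C6, and the two nitrogens leave it as a single molecule, `[N:9]#[N:8]`. In that molecule N9-N8 is a triple bond in place of the double bond of the ring. What is new on the other side is `CC(=O)OCC[C:6]F`: the ring is gone, and C6 now bears just two substituents, the fluorine and the chain, as the carbene carbon.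

Geometries from B3LYP-D3(BJ)/def2-SVP; on them electronic energies in the gas phase, barriers from the reactant at its lowest located minimum. -2.1 kcal/mol: by so much this step's barrier moves from M06-2X/def2-TZVP, 38.5 kcal/mol, to ωB97M-V/def2-TZVP, 36.4 kcal/mol. The median move among 106 steps of its class computed alike is -2.1 kcal/mol; eight of ten moves range from -2.4 kcal/mol to -1.8 kcal/mol: this step lies inside that span. For a next step computed alike expect the barrier at ωB97M-V/def2-TZVP within 0.3 kcal/mol of its barrier at M06-2X/def2-TZVP plus the class's median: among the steps counted the allowance covered eight of ten or more. The bare distance between this step's two barriers is 2.1 kcal/mol; the sum with the median is 36.4 kcal/mol, 0.0 kcal/mol the distance left: within the allowance. This step is itself among the 106 steps counted.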